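`COC/[C:9](=[N:4]\C)[O:5][c:2]1ccccc1`

The bond C2-N4 has to be made and the bond C2-O5 has to be broken in `COC/[C:9](=[N:4]\C)[O:5][c:2]1ccccc1>>COC[C:9]([N:4](C)[c:2]1ccccc1)=[O:5]`.

As drawn, from left to right, this step is a Chapman rearrangement.

The reactant is an imidate. Its carbon C9 is joined to O5 by a single bond, to N4 by a double bond, and to the methylene carbon of a methoxymethyl group. O5 links C9 to C2, a carbon of a six-membered phenyl ring that bears no other substituent. N4 carries a methyl group in addition to C9. C2 passes from O5 to N4, two atoms that share the neighbour C9. O5-C9 rises to a double bond, and C9-N4 drops to a single bond. The product is an amide: O5 is now a carbonyl oxygen bonded to C9 alone, and N4 bears three carbons, namely C9, C2 and the methyl carbon. Neither structure carries a formal charge on any atom.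

As its zero a barrier has the reactant at its lowest located minimum; one level serves throughout, B3LYP-D3(BJ)/def2-SVP, and the energies are electronic; every structure stays as optimised in the gas phase; a solvent model changes the energy alone.

This step's barrier is 40.7 kcal/mol in the gas phase and 37.8 kcal/mol in a conductor-like polarizable continuum model of acetonitrile, and the shift is -2.9 kcal/mol.

Across the 151 steps counted in this class, the same change of medium shifts the barrier by -2.1 kcal/mol in the median, and by -3.5 kcal/mol to -1.1 kcal/mol in eight of ten; this step is one of the counted; it lies within that span.

Should a further step of the class come up, the barrier in the conductor-like model of acetonitrile is estimated as the one in the gas phase less 2.1 kcal/mol; the margin that goes with the estimate is 1.4 kcal/mol, the farthest that the span runs from its median; the margin is on the shift alone, not on how true the continuum model is; more than half of the median shift is margin here (1.4 kcal/mol of 2.1 kcal/mol): the direction carries to a further step, the size much less so.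

For the step at hand, 40.7 kcal/mol less 2.1 kcal/mol gives 38.6 kcal/mol; the barrier computed in the conductor-like model of acetonitrile is 37.8 kcal/mol, so that 0.8 kcal/mol lies between the two, inside the margin; had nothing been taken off, 2.9 kcal/mol would lie between the two.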